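`C[C:6]#[N+:8][S-:1].C[C:2](C)=[CH:3]C=O>>C[C:6]1=[N:8][S:1][C:2](C)(C)[C@H:3]1C=O`

`C[C:6]#[N+:8][S-:1].CCO[CH:3]=[C:2](C)C>>CCO[C@@H:3]1[C:6](C)=[N:8][S:1][C:2]1(C)C`

Read from left to right, both reactions drawn here are of one class: each is a 1,3-dipolar cycloaddition of a nitrile sulfide to an alkene.

The same nitrile sulfide reacts in the formyl member and the ethoxy member: a methyl group on C6, C6 triple-bonded to N8, and N8 bonded to S1, with the positive charge on N8 and the negative charge on S1. The alkene partners share one frame too: C2 carries two methyl groups, and C3, at the other end of the double bond, carries one hydrogen. In both members two bonds form, C6-C3 and S1-C2. C3-C2 drops to a single bond, and C6-N8 is drawn as a double bond in the products. No bond is cut through. Each product is a five-membered ring of three carbons, one nitrogen and one sulfur, with the sulfur bonded to the nitrogen. The one change is the remaining group on C3, an atom that takes a new bond. In the formyl member that group is an aldehyde, joined to C3 through its carbonyl carbon. In the ethoxy member it is an ethyl ether, joined to C3 through its oxygen. Each group stays on C3 in the ring, between C6 and C2. The formyl member's product is a ring aldehyde, and the ethoxy member's is a ring ether.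

Each structure is the one optimised in the gas phase, and the solvent model is laid on it by a single point; no lower barrier is named where the two lie within 1.0 kcal/mol; the numbers compared are electronic energies at B3LYP-D3(BJ)/def2-SVP; either member's barrier starts from the separated molecules. In the gas phase the calculation gives 2.8 kcal/mol for the formyl member and 9.8 kcal/mol for the ethoxy member; between the two lies a gap of 7.0 kcal/mol, the formyl member being the lower. For the formyl member the barrier in a conductor-like polarizable continuum model of acetonitrile is 7.4 kcal/mol, for the ethoxy member it is 13.2 kcal/mol; the gap is 5.8 kcal/mol, and the lower barrier is the formyl member's. The formyl member's barrier moves by +4.6 kcal/mol from the gas phase to the conductor-like model of acetonitrile, the ethoxy member's by +3.4 kcal/mol; the gap, the ethoxy member's barrier less the formyl member's, goes from +7.0 kcal/mol to +5.8 kcal/mol: a move of 1.2 kcal/mol. Across 522 counted pairs of 364 reactions in this class, barriers move by 2.9 kcal/mol in the median, gaps by 0.6 kcal/mol, each taken without its sign; in eight of ten pairs the gap moves by 1.2 kcal/mol at most; among the 284 pairs with a called gap in the gas phase the order is the same in the conductor-like model of acetonitrile for 235, the other way round for 1 and too close to call for 48; this pair is one of those counted. As for a further pair of this class, take the gap in the gas phase as the estimate of the gap in the conductor-like model of acetonitrile, usually to within 1.2 kcal/mol; a single barrier is another matter: its median move, 2.9 kcal/mol, is at least twice the gap's, 0.6 kcal/mol; the 1.2 kcal/mol comes from the spread of the gaps' moves and holds nothing of the error of the continuum model. With 1.2 kcal/mol, the move of this pair's gap lies within the 1.2 kcal/mol that eight of ten keep; the order of the two holds, with the formyl member the lower in the gas phase as in the conductor-like model of acetonitrile.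

How often such an estimate holds was counted on some computed cases of the class; for further cases it may hold less often.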